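How high is the barrier of the step `C[C:5](=[O:8])[C:9](c1ccncc1)=[C:10]=[O:3].CO[C:1]#[CH:2]>>CO[c:1]1[o:8][c:5](C)[c:9](-c2ccncc2)[c:10](=[O:3])[cH:2]1`, and by how much does that number differ from level to level when the optimised structures stay as they are?

Two bonds have to be made, O8-C1 and C10-C2, and the drawing breaks none. O8, the carbonyl oxygen on C5 of `C[C:5](=[O:8])[C:9](=[C:10]=[O:3])c1ccncc1`, has to bond to C1, the carbon of `[CH:2]#[C:1]OC` that carries the methoxy group. C10, the ketene carbon, has to bond to C2, the alkyne carbon that carries hydrogen. Reading around the new ring in `CO[c:1]1[cH:2][c:10](=[O:3])[c:9](-c2ccncc2)[c:5](C)[o:8]1` gives six atoms: O8, C5, C9, C10, C2 and C1. C5 keeps its methyl group, C9 its pyridyl ring, and C10 its oxygen O3, now as the ring carbonyl. Within that ring, C5-C9 rises to a double bond, O8-C5 and C9-C10 each drop to a single bond, and the triple bond C1-C2 drops to a double bond.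

The step drawn here, read from left to right, is a [4+2] cycloaddition of an alpha-oxoketene with an alkyne to a 4H-pyran-4-one.

The saddle point of this step and the minima on both sides were optimised at B3LYP-D3(BJ)/def2-SVP, and every other level here is a single point on those structures. What does each of the three single-point levels do to the barrier? In which direction does each shift run, and by how much? And what barrier and what reaction energy stand at each level? What follows is electronic energy at B3LYP-D3(BJ)/def2-SVP in the gas phase wherever nothing else is named, with each barrier counted from the separated molecules.

Take the shifts in turn, one functional after another. The first single point takes a different basis set. Going from B3LYP-D3(BJ)/def2-SVP to B3LYP/6-31G(d)//B3LYP-D3(BJ)/def2-SVP, in electronic energy in the gas phase, raises the barrier, counted from the separated molecules, by 4.6 kcal/mol (this shift includes the effect of dropping the dispersion correction). The second single point brings in another functional and another basis set. Going from B3LYP-D3(BJ)/def2-SVP to M06-2X/6-311+G(d,p)//B3LYP-D3(BJ)/def2-SVP, in electronic energy in the gas phase, raises the barrier, counted from the separated molecules, by 4.3 kcal/mol. The third keeps the basis set of the geometry's level and changes the functional. Going from B3LYP-D3(BJ)/def2-SVP to PBE0-D3(BJ)/def2-SVP//B3LYP-D3(BJ)/def2-SVP, in electronic energy in the gas phase, moves the barrier, counted from the separated molecules, by 0.3 kcal/mol, which counts as about the same.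

How high is the barrier itself at each level? Keeping the structures of the saddle point and of the minima on both sides as B3LYP-D3(BJ)/def2-SVP gave them, the barrier in electronic energy above the separated molecules in the gas phase is 5.3 kcal/mol at B3LYP-D3(BJ)/def2-SVP, 9.9 kcal/mol at B3LYP/6-31G(d), 9.6 kcal/mol at M06-2X/6-311+G(d,p) and 5.0 kcal/mol at PBE0-D3(BJ)/def2-SVP.

Now the other end of the step: what does the reaction energy come to on the way to the pyranone ring? The calculation gives a reaction energy of -77.3 kcal/mol in electronic energy between the separate, relaxed molecules of the two sides at B3LYP-D3(BJ)/def2-SVP in the gas phase. The first single point gives a reaction energy of -71.9 kcal/mol in electronic energy between the separate, relaxed molecules of the two sides at B3LYP/6-31G(d)//B3LYP-D3(BJ)/def2-SVP in the gas phase. Next stands a reaction energy of -72.1 kcal/mol in electronic energy between the separate, relaxed molecules of the two sides at M06-2X/6-311+G(d,p)//B3LYP-D3(BJ)/def2-SVP in the gas phase. The third single point comes out at a reaction energy of -85.5 kcal/mol in electronic energy between the separate, relaxed molecules of the two sides at PBE0-D3(BJ)/def2-SVP//B3LYP-D3(BJ)/def2-SVP in the gas phase.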